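No bond between separate atoms has to be made in `C[C:10]1=[C:4](c2cccc(Cl)c2)[O:6][C:1](=[O:5])[C:2]1=[O:8]>>C[C:10]([C:4](c1cccc(Cl)c1)=[O:6])=[C:2]=[O:8].[C-:1]#[O+:5]`; the two that have to be broken are O6-C1 and C1-C2. As drawn, from left to right, this step is a loss of carbon monoxide from a furan-2,3-dione to an alpha-oxoketene.

The reactant, `C[C:10]1=[C:4](c2cccc(Cl)c2)[O:6][C:1](=[O:5])[C:2]1=[O:8]`, is a five-membered ring of four carbons and one oxygen. Starting at the ring oxygen O6, the ring runs through C1, C2, C10 and C4 and back to O6. C1 carries O5 by a double bond, and its two further neighbours are O6 and C2. C2 carries O8 by a double bond, and its two further neighbours are C1 and C10. C10 and C4 are joined by a double bond inside the ring. C10 bears a methyl group. C4 bears a phenyl ring with a chlorine atom in a meta position, and C4 is also bonded to O6. C1 and C2 bear no carbon substituent outside the ring. The methyl group stands on the neighbour of C2, and the chlorophenyl group stands on the neighbour of O6.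

The two bonds to be broken share C1, so that atom leaves with O5 as carbon monoxide, `[C-:1]#[O+:5]`, drawn with a negative formal charge on C1 and a positive one on O5. C1-O5 rises to a triple bond. Everything else stays in one molecule, `C[C:10](=[C:2]=[O:8])[C:4](=[O:6])c1cccc(Cl)c1`, the alpha-oxoketene, and the ring is gone from it: the chain now runs from O8 through C2 and C10 to C4 and O6. With C1 gone from O6, O6-C4 rises to a double bond, so C4 becomes a ketone carbon bearing the chlorophenyl group. C10-C4 drops to a single bond. C2-C10 rises to a double bond, so C2 becomes the middle carbon of the ketene, with C10 at one end and O8 at the other. C2-O8 is drawn as a double bond on both sides of the arrow. C10 keeps its methyl group, and its three neighbours in the product are that methyl carbon, C2 and C4.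

At B3LYP-D3(BJ)/def2-SVP in the gas phase: electronic energies, counted from the minimum at the reactant end of the path; a bond's progress is the share made of its change in Wiberg bond order between the path's two ends. 35.4 kcal/mol up to the saddle point, +25.1 kcal/mol from end to end of the path. The saddle point has O6-C1 at 2.13 Å (bond order 0.21) and C1-C2 at 2.14 Å (bond order 0.31). 73%: so far, on the mean, the two breaking bonds have come at the saddle point; over 158 steps of the class, computed alike, the median is 69%, and the middle eight tenths run from 65% to 74%: this step lies at the upper edge of that span. Cut in two at their median reaction energy, +18.8 kcal/mol, these steps part so: the less uphill half has its saddle points at a median of 67%, the other half at 72%: in this class the bonds have come less far at the saddle points of the less uphill steps; this step is of the more uphill half. Three classes, computed alike and ordered by their median reaction energies, each with that median and, behind it, the median of how far the bonds have come at its saddle points: a 1,3-dipolar cycloaddition of a nitrile ylide to an alkene, 166 steps: -61.9 kcal/mol, 23%; a six-electron ring closure of a dienylketene to a cyclohexa-2,4-dienone, 94 steps: -28.2 kcal/mol, 28%; this step's class, 158 steps: +18.8 kcal/mol, 69%. Of every 100 steps of this step's class 78 have the bond in O6-C1's place further along at the saddle point, 0 the one in C1-C2's place, and in 22 the two are level or no call can be made; for this step no call can be made. With the geometries unchanged, a better level, ωB97M-V/def2-TZVP, gives this step a reaction energy of +16.9 kcal/mol. At ωB97M-V/def2-TZVP the median reaction energy for this step's class would be about +12 kcal/mol in place of +18.8 kcal/mol. At ωB97M-V/def2-TZVP the median reaction energy for the 1,3-dipolar cycloaddition of a nitrile ylide to an alkene would be about -70 kcal/mol in place of -61.9 kcal/mol.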